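`O=C(c1ccc[n:1][c:8]1[N:2]=[N+:6]=[N-:7])C(F)(F)F`

An azide group sits on C8 of a pyridine ring, and C8 stands beside the ring nitrogen N1. The other ring neighbour of C8 carries a trifluoroacetyl group, whose carbonyl carbon is bonded to that ring carbon, to an oxygen and to a trifluoromethyl group. The step as drawn is `O=C(c1ccc[n:1][c:8]1[N:2]=[N+:6]=[N-:7])C(F)(F)F>>O=C(c1ccc[n:1]2[n:7][n:6][n:2][c:8]12)C(F)(F)F`. As drawn, from left to right, this step is an azide-tetrazole ring closure.

What is the molecule on the left? It is a neutral molecule with one ring, the six-membered pyridine ring. Its azide chain runs N2, N6, N7, with N2 bonded to C8. N6 carries a formal plus charge and N7 a formal minus charge. N7 is the terminal atom of the chain, and its one neighbour is N6.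

Which bond is new on the right? N1-N7 forms. N1 has two ring neighbours on the left and gains N7 as a third, and N7 now has two neighbours. In the drawing, no bond breaks.

What is the molecule on the right? It is a neutral molecule with two rings, a five-membered ring fused to a six-membered ring. The atoms of the five-membered ring are N1, N7, N6, N2 and C8, and the two rings share N1 and C8. Four nitrogen atoms now stand in an unbroken run within that ring.

What becomes of the charges and of the link to the ring? The right side is drawn with no formal charges. C8-N2, a single bond on the left, gains double-bond character in the ring on the right.

A reaction energy is the difference between the reactant and the product, each at its lowest located minimum; the energies are electronic, in the gas phase; both levels are run on one set of geometries, from B3LYP-D3(BJ)/def2-SVP.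

At B3LYP-D3(BJ)/def2-SVP this step's reaction energy is 1.6 kcal/mol; at ωB97M-V/def2-TZVP it is -3.8 kcal/mol; the shift is -5.4 kcal/mol; the reaction energy's sign turns between the two levels.

Among the 401 steps counted for this class, shifts run from -6.2 kcal/mol to -5.1 kcal/mol in eight cases of ten, with a median of -5.7 kcal/mol; among those counted, this step lies inside that span.

For a further step of this class, take 5.7 kcal/mol off the value at B3LYP-D3(BJ)/def2-SVP, and the result estimates that step's reaction energy at ωB97M-V/def2-TZVP, usually to within 0.6 kcal/mol, that span's farthest reach from its median; what the margin covers is the shift's spread among the counted steps, not the error of either level.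

For this step the rule yields 1.6 kcal/mol less 5.7 kcal/mol, that is -4.1 kcal/mol, where ωB97M-V/def2-TZVP gives -3.8 kcal/mol; the difference, 0.3 kcal/mol, is inside the margin.

How often such an estimate holds was counted on some computed cases of the class; for further cases it may hold less often.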